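In `Fc1c(F)c(F)c([N:4]=[N+:9]=[N-:3])c(F)c1F.C[C:6](CC#N)=[CH2:5]>>C[C@:6]1(CC#N)[N:4](c2c(F)c(F)c(F)c(F)c2F)[N:9]=[N:3][CH2:5]1` two bonds have to be made, N4-C6 and N3-C5, and none has to be broken. As drawn, from left to right, this step is a 1,3-dipolar cycloaddition of an azide to an alkene. Read off the drawing, N4 is the azide nitrogen that carries the pentafluorophenyl ring, and it bonds to C6, the alkene carbon with the methyl and cyanomethyl groups. N3, the terminal nitrogen, bonds to C5, the methylene end. C6-C5 drops to a single bond, and N4-N9 drops to a single bond. The product is a five-membered ring of C6, N4, N9, N3 and C5.

Between the two sides stands a saddle point at which the reacting atoms form a ring of five atoms. It and the minima on both sides were optimised at B3LYP-D3(BJ)/def2-SVP, and every other level in this discussion is a single point on those geometries. How high does that saddle point lie? What does the reaction energy come to? And how far does each number differ from level to level?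

Here the level is B3LYP-D3(BJ)/def2-SVP in the gas phase, energies are told in electronic energy and a barrier is measured from the separated molecules, save where something else is named. The calculation gives a 9.9 kcal/mol barrier at B3LYP-D3(BJ)/def2-SVP in the gas phase, in electronic energy, above the separated molecules. Beside it stands a reaction energy of -28.7 kcal/mol at B3LYP-D3(BJ)/def2-SVP in the gas phase, in electronic energy, between the separate, relaxed molecules of the two sides.

The first single point keeps the basis set of the optimisation. This single point yields a 20.6 kcal/mol barrier at B3LYP/def2-SVP//B3LYP-D3(BJ)/def2-SVP in the gas phase, in electronic energy, above the separated molecules. Its companion figure is a reaction energy of -17.5 kcal/mol at B3LYP/def2-SVP//B3LYP-D3(BJ)/def2-SVP in the gas phase, in electronic energy, between the separate, relaxed molecules of the two sides. From B3LYP-D3(BJ)/def2-SVP to B3LYP/def2-SVP//B3LYP-D3(BJ)/def2-SVP the barrier, counted from the separated molecules, rises by 10.7 kcal/mol; both barriers are in electronic energy in the gas phase.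

The two remaining levels differ from the geometry's own in functional and in basis set. The one named next brings a 20.0 kcal/mol barrier at M06-2X/def2-TZVP//B3LYP-D3(BJ)/def2-SVP in the gas phase, in electronic energy, above the separated molecules. For the two sides of the step it brings a reaction energy of -27.4 kcal/mol at M06-2X/def2-TZVP//B3LYP-D3(BJ)/def2-SVP in the gas phase, in electronic energy, between the separate, relaxed molecules of the two sides. From B3LYP-D3(BJ)/def2-SVP to M06-2X/def2-TZVP//B3LYP-D3(BJ)/def2-SVP the barrier, counted from the separated molecules, rises by 10.1 kcal/mol; both barriers are in electronic energy in the gas phase.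

The final single point brings a 19.8 kcal/mol barrier at ωB97X-D/def2-TZVP//B3LYP-D3(BJ)/def2-SVP in the gas phase, in electronic energy, above the separated molecules. For the two sides of the step it brings a reaction energy of -28.3 kcal/mol at ωB97X-D/def2-TZVP//B3LYP-D3(BJ)/def2-SVP in the gas phase, in electronic energy, between the separate, relaxed molecules of the two sides. From B3LYP-D3(BJ)/def2-SVP to ωB97X-D/def2-TZVP//B3LYP-D3(BJ)/def2-SVP the barrier, counted from the separated molecules, rises by 9.9 kcal/mol; both barriers are in electronic energy in the gas phase.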